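What does the eye catch on seeing `CN1CC(O)(O)NC1=O` beside `CN1CC1(O)NC(=O)O`? The forecaster thought of a ring contraction by a shift of an alkyl carbon. It pictured the methylene carbon leaving one ring carbon for the next while a hydroxyl proton went from one oxygen to the other.

What can be read off the drawings without any such reasoning? With labels the step is `CN1[C:7](=[O:5])N[C:6](O)([OH:8])[CH2:1]1>>CN1[C:7](N[C:6](O)=[O:8])([OH:5])[CH2:1]1`. In the reactant C1 sits in a ring of five atoms, bonded to C6, and C6 bears two hydroxyl groups, one of them O8 with H8. C7 is the ring carbon with the double bond to O5. Between reactant and product C6-C1 breaks and C1-C7 forms, O8-H8 breaks and O5-H8 forms. C6-O8 rises to a double bond, and C7-O5 drops to a single bond. In the product C1, C7 and the methyl-bearing nitrogen make a ring of three atoms, and C6 hangs outside it as the carbon of a carbamic acid group. The reacting atoms form a ring of six at the saddle point.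

How hard should such a step be? The forecaster reasoned that the carbonyl carbon, flanked by two nitrogens, would be reluctant to accept a new carbon. It reasoned, mistakenly, that the migrating methylene carbon had no substituent to support positive character in flight; that carbon is in fact bonded to the methyl-bearing nitrogen, a lone-pair donor. It expected the closing of a three-membered ring to be costly, and it judged the gain from a new carbonyl group at the diol carbon to be limited. The forecaster thought that the proton relay would have to run through a bent arrangement. The barrier should therefore be very high, in the forecaster's view. The product was expected to lie above the reactant, so the transition state should look like the product. The forecaster expected the breaking carbon-carbon bond to be stretched well past a single bond, and it expected the proton to sit near the middle between the two oxygens.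

What has to be known before any of this can be checked? The geometry comes before everything else. The calculation gives C1-C7 at 1.88 Å and O5-H8 at 1.75 Å and C6-C1 at 2.52 Å and O8-H8 at 1.01 Å at the transition state.

Distances alone do not say how much bonding is left, and a measure of bonding is needed. For what follows, charges are IAO charges and bond orders are Wiberg bond orders in the IAO basis, at B3LYP-D3(BJ)/def2-SVP on the data set's geometries. For the two carbon-carbon bonds the calculation gives a C6-C1 bond order of 0.18 at the transition state and a C1-C7 bond order of 0.42. On their shares of change: C6-C1 has made 81% of its change in bond order, and C1-C7 has made 45% of its change in bond order. What about the proton? For the two bonds to H8 the calculation gives an O8-H8 bond order of 0.70 and an O5-H8 bond order of 0.12. On the breaking pair: at the transition state, O8-H8 is less advanced than C6-C1. On the forming pair: at the transition state, C1-C7 is further along than O5-H8. Where does the charge lie on the migrating carbon and on the carbon it leaves? The calculation gives a charge of -0.42 e on C1 at the transition state and a charge of 0.61 e on C6. Over the four bonds, on average the four forming and breaking bonds stand at 39% of their change in bond order.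

Now the energies, and what do they mean? A convention is needed: unless something else is named, an energy here is an electronic energy at B3LYP-D3/TZVP in the gas phase, and a barrier is counted from the reactant as the data set optimised it on its own. The RGD1 data set reports no path followed from this saddle point at a DFT level; it assigned the saddle point to this reaction with a trained classifier; the energies, at B3LYP-D3/TZVP, are the set's own, and the bond orders and charges are ours, at B3LYP-D3(BJ)/def2-SVP on the set's geometries. How high is the saddle point? The calculation gives a barrier of 90.1 kcal/mol in electronic energy at B3LYP-D3/TZVP in the gas phase (above the reactant as the data set optimised it on its own). Where does the product stand? The calculation gives a reaction energy in electronic energy at B3LYP-D3/TZVP in the gas phase (between the molecules of the two sides, each as the data set optimised it on its own) that comes to 26.9 kcal/mol. For the way back it gives a reverse barrier in electronic energy at B3LYP-D3/TZVP in the gas phase (above the product as the data set optimised it on its own) that comes to 63.2 kcal/mol.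

That leaves the four items, one by one. On the barrier: the blind forecast of 60.0 kcal/mol for the barrier in electronic energy at B3LYP-D3/TZVP in the gas phase (above the reactant as the data set optimised it on its own) came out 30.1 kcal/mol too low. On the character of the saddle point: the blind forecast that the transition state would be late does not hold: this is an early transition state. On the breaking carbon-carbon bond: the blind forecast of 2.20 Å for C6-C1 at the transition state came out 0.32 Å too short. On the oxygen-hydrogen bond that breaks: the forecast of 1.30 Å for O8-H8 came out 0.29 Å too long.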